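The bonds to be made and broken stand in `C[N+:8](=[CH2:6])[CH-:3]/[CH:5]=[C:4](/c1ccccn1)[CH3:2]>>C[N:8]([CH3:6])/[CH:3]=[CH:5]\[C:4](c1ccccn1)=[CH2:2]`: H2-C6 forms and H2-C2 breaks.

As drawn, from left to right, this step is a [1,6] shift of hydrogen from a methyl group, cis to the dipole on the far carbon of the vinyl group, to the methylene end of a vinyl azomethine ylide, giving an N-methyl-1-aminodiene.

What is the reactant? N8 carries a formal positive charge and three carbons: an unlabelled methyl group, the methylene carbon C6, held by a double bond, and C3. C3 bears one hydrogen and the formal negative charge. A single bond joins C3 to C5, and a double bond joins C5 to C4. C4 bears a pyridine ring, attached through the carbon next to the ring nitrogen, and the methyl carbon C2, which holds H2.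

Which atoms lie between the two ends of the shift? The chain runs from C2 through C4, C5, C3 and N8 to C6.

What is new in the product? C6 is now a methyl carbon, and N8 bears two methyl groups. C2-C4 rises to a double bond, which leaves C2 as a terminal methylene carbon. C5-C3 also rises to a double bond, with N8 and C4 cis across it. C4-C5 and N8-C6 each drop to a single bond. The molecule has no formal charges.

Gas phase, electronic energies, barriers from the reactant at its lowest located minimum; the geometries come from B3LYP-D3(BJ)/def2-SVP. This step's barrier reads 9.3 kcal/mol at B3LYP-D3(BJ)/def2-SVP and 10.9 kcal/mol at B3LYP-D3(BJ)/def2-TZVP, a move by +1.6 kcal/mol. Computed alike, 127 steps of its class show a median move of +2.2 kcal/mol; eight of ten are found in the span from +1.8 kcal/mol to +2.5 kcal/mol: this step lies under the lower end of that span. The B3LYP-D3(BJ)/def2-TZVP barrier of a next step computed alike is estimated from its B3LYP-D3(BJ)/def2-SVP barrier by adding the class's median, and 0.4 kcal/mol is the allowance: among the steps counted the allowance covered eight of ten or more. Before anything is added, this step's two barriers stand 1.6 kcal/mol apart; the median puts the sum at 11.5 kcal/mol, a distance of 0.6 kcal/mol: outside the allowance. This step is itself among the 127 steps counted.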